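In `FC(F)(F)[C:1](=[O:3])[O:6][C@H:7]1CC[CH2:9]1>>FC(F)(F)[C:1]([OH:3])=[O:6].C1C[CH:9]=[CH:7]1`, H9-O3 has to be made, and H9-C9 and C7-O6 have to be broken.

As drawn, from left to right, this step is an ester pyrolysis (syn elimination of an acid from a carboxylic or carbonic ester).

What is the reactant? It is the ester of trifluoroacetic acid and cyclobutanol, a single molecule with the acid part and the ring joined through O6. C1 is the carbonyl carbon. It bears the trifluoromethyl group, a double bond to O3 and a single bond to O6. O6 links C1 to the ring at C7.

What sits at the ring carbons that react? The ring holds four carbons, all joined by single bonds. C7 bears O6 and one hydrogen. C9, its neighbour in the ring, bears H9 and a second hydrogen. The other two ring carbons are methylene groups, and the ring carries no further substituent.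

How are the reacting atoms connected? The drawn bonds run from O3 to C1, from C1 to O6, from O6 to C7, from C7 to C9 and from C9 to H9. That is a chain of six atoms with O3 and H9 at its ends, and H9-O3 is the new bond between those ends. At the saddle point, these reacting atoms form a ring of six atoms.

What is new in the products? Two molecules stand on the right-hand side. One is cyclobutene, whose four-membered ring is intact: C9-C7 rises to a double bond, and C7 and C9 each bear one hydrogen. The other is trifluoroacetic acid: O6-C1 rises to a double bond, C1-O3 drops to a single bond, and O3 now bears the former H9 as a hydroxyl group.

B3LYP-D3(BJ)/def2-SVP for energies, geometries and harmonic frequencies alike, an ideal gas at 298.15 K and 1 atm; in this class one molecule passes through the saddle point, and barriers count from the reactant at its lowest located minimum.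

The Gibbs free energy of activation is the electronic barrier plus the changes in zero-point energy and thermal enthalpy, plus the entropy term, which is minus the temperature times the change in entropy.

This reaction's barrier: 47.2 kcal/mol in electronic energy, 42.5 kcal/mol in free energy; the correction is -4.7 kcal/mol.

Four in five of 208 counted reactions of the class show a correction from -5.8 kcal/mol to -3.8 kcal/mol, median -4.8 kcal/mol; here it lies inside that range.

A margin of 1.0 kcal/mol around the electronic barrier less 4.8 kcal/mol took in at least four in five of these reactions: keep it for a further reaction.

Here: 42.4 kcal/mol with the median correction, 42.5 kcal/mol by the calculation: 0.1 kcal/mol apart, inside the margin.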